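The bonds that have to be made and broken stand in the drawn step, `FC(F)(F)c1cc[c:4](=[O:6])[nH:9]n1.[OH2:8]>>FC(F)(F)c1cc[c:4]([OH:6])[n:9]n1.[OH2:8]`: H9-O8 and O6-H8 form, H9-N9 and O8-H8 break. C4-O6 drops to a single bond.

The ring has six atoms and carries a trifluoromethyl group. N9 and O6 are both joined to C4. The water molecule, through O8, receives H9 from N9 and hands H8 on to O6. It comes out as water again, with H9 in place of H8.

As drawn, from left to right, this step is a tautomerisation by a 1,3-proton shift over one relay molecule.

How high is the saddle point that joins the two ends? This saddle point carries several numbers, so the convention comes ahead of them. Energies are given in electronic energy at ωB97M-V/def2-TZVP//B3LYP-D3(BJ)/ma-def2-SVP (with p functions on hydrogen) in a conductor-like polarizable continuum model of water, unless something else is named, and a barrier is counted from the separated molecules; the geometries were optimised in that medium too. The calculation gives this step a barrier of 13.1 kcal/mol above the separated molecules, in electronic energy at ωB97M-V/def2-TZVP//B3LYP-D3(BJ)/ma-def2-SVP (with p functions on hydrogen) in a conductor-like polarizable continuum model of water.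

From where is the climb counted? The separated molecules are one starting point. The complex that the two partners form at the reactant end of the path is another. Taken from that complex, the step shows a barrier of 18.2 kcal/mol above the complex of the two partners, in electronic energy at ωB97M-V/def2-TZVP//B3LYP-D3(BJ)/ma-def2-SVP (with p functions on hydrogen) in a conductor-like polarizable continuum model of water.

How far apart do the two zeros lie? Counted from the complex of the two partners the barrier in electronic energy at B3LYP-D3(BJ)/ma-def2-SVP (with p functions on hydrogen) in a conductor-like polarizable continuum model of water is 5.1 kcal/mol higher than counted from the separated molecules. One caution: in a basis of this size each partner borrows the other's basis functions once the two are close, which lowers the complex and the transition state by a few kcal/mol against the separated molecules (basis-set superposition).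

What becomes of the barrier when the method changes and the structures stay? Level after level on the same structures (the saddle point and the minima on both sides, from B3LYP-D3(BJ)/ma-def2-SVP (with p functions on hydrogen)), the barrier in electronic energy above the separated molecules in a conductor-like polarizable continuum model of water reads 11.9 kcal/mol at B3LYP-D3(BJ)/ma-def2-SVP (with p functions on hydrogen), 12.4 kcal/mol at B3LYP-D3(BJ)/def2-TZVP, 10.4 kcal/mol at PBE0-D3(BJ)/def2-TZVP, 15.2 kcal/mol at ωB97X-D/def2-TZVP and 13.1 kcal/mol at ωB97M-V/def2-TZVP.

Where does the step lead? The path ends at the hydroxy form `Oc1ccc(C(F)(F)F)nn1` beside a water molecule, and two levels answer for the energy of that end. The step shows a 7.6 kcal/mol reaction energy between the minima at the two ends of the path, in electronic energy at B3LYP-D3(BJ)/ma-def2-SVP (with p functions on hydrogen) in a conductor-like polarizable continuum model of water. The calculation finds a 5.6 kcal/mol reaction energy between the minima at the two ends of the path, in electronic energy at ωB97M-V/def2-TZVP//B3LYP-D3(BJ)/ma-def2-SVP (with p functions on hydrogen) in a conductor-like polarizable continuum model of water.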